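Start with what is drawn: partner A is `N#Cc1ccc([N:5]=[N+:7]=[N-:8])cc1`, which bears N5, N7 and N8, and partner B is `C/[CH:1]=[CH:3]/C=O`, which bears C1 and C3. In `N#Cc1ccc([N:5]=[N+:7]=[N-:8])cc1` the inner nitrogen N5 carries a benzene ring with a cyano group at the position opposite the azide, and N8 is the free end of the chain of three nitrogens. In `C/[CH:1]=[CH:3]/C=O` the double bond runs from C1, which bears a methyl group, to C3, which bears the aldehyde group. The product `C[C@H:1]1[N:8]=[N:7][N:5](c2ccc(C#N)cc2)[C@@H:3]1C=O` is a ring of five atoms. To get there, N5-C3 forms and N8-C1 forms, and nothing is cut. In the drawing C3-C1 drops to a single bond, and so does N5-N7.

What would one expect from these structures alone? The forecaster reasoned that the filled orbital of the azide and the empty orbital of the enal would be the controlling pair. It reasoned that the empty orbital would be weighted toward the carbon remote from the aldehyde, and it mistook the free end of the azide for its nucleophilic end, which is in fact the aryl-bearing nitrogen. On that premise, the bond between the remote carbon and the free end should be the more developed one at the saddle point, while the bond from the aryl-bearing nitrogen should trail it. For the barrier, the forecaster argued that the cyano group would weaken the azide as a donor, and that joining two molecules into one would cost further free energy.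

Now the transition state, where the reacting atoms form a ring of five atoms with the enal s-trans. In the optimised structure N5-C3 at the transition state, 2.15 Å, is longer than N8-C1, 2.03 Å. For the bond at the aldehyde-bearing carbon, the blind forecast of 2.35 Å for N5-C3 at the transition state came out 0.20 Å too long. The forecast of 2.15 Å for N8-C1 came out 0.12 Å too long, which counts as a hit.

How far has each bond come? A word on definitions: charges are IAO charges and bond orders are Wiberg bond orders in the IAO basis, at B3LYP-D3(BJ)/def2-SVP. By that count N5-C3 stands at 32% of its change in bond order at the transition state, and N8-C1 stands at 43% of its change in bond order. The blind forecast that N8-C1 would be further along than N5-C3 at the transition state has the numbers leaning in its favour: they put N8-C1 ahead, though not by enough on every measure for a firm call. Between the two ends of the path, this is an early transition state, and the path runs in one stage.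

What does it cost to bend each molecule into this shape? For all energies, the level is ωB97M-V/def2-TZVP//B3LYP-D3(BJ)/def2-SVP in the gas phase and the energies are given in free energy (low modes after Grimme, 1 atm), unless something else is named; a barrier is counted from the separated molecules. Splitting the electronic barrier shows that the 24.2 kcal/mol of electronic energy to distort partner A, the 8.7 kcal/mol of electronic energy to distort partner B and the electronic interaction energy of -20.2 kcal/mol between them add up to the barrier of 12.7 kcal/mol in electronic energy above the separated molecules at B3LYP-D3(BJ)/def2-SVP in the gas phase.

How high is the climb, then? The calculation finds a 34.4 kcal/mol barrier in free energy (low modes after Grimme, 1 atm) above the separated molecules at ωB97M-V/def2-TZVP//B3LYP-D3(BJ)/def2-SVP in the gas phase. Regarding this height, the blind forecast of 31.0 kcal/mol for the barrier in free energy (low modes after Grimme, 1 atm) above the separated molecules at ωB97M-V/def2-TZVP//B3LYP-D3(BJ)/def2-SVP in the gas phase came out 3.4 kcal/mol too low. The step ends with a -9.5 kcal/mol reaction energy in free energy (low modes after Grimme, 1 atm) between the separate, relaxed molecules of the two sides at ωB97M-V/def2-TZVP//B3LYP-D3(BJ)/def2-SVP in the gas phase.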